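`C[C:4](C)(O)[CH:9]=[O:6]`

Look at the drawing with me. C4 carries two methyl groups and a hydroxyl group, and its fourth bond goes to C9. C9 is the formyl carbon: it bears H9 and is doubly bonded to O6. So an aldehyde group sits right next to a carbon that has no hydrogen of its own.

Here is the step as drawn: `C[C:4](C)(O)[CH:9]=[O:6]>>[O+:6]#[C-:9].C[CH:4](C)O`. What can you read off it? On the right stand carbon monoxide, `[C-:9]#[O+:6]`, and the alcohol, `C[CH:4](C)O`. C4-H9 forms, while C9-H9 and C4-C9 break, so one new bond appears and two bonds are lost. C9-O6 goes from the double bond of the aldehyde to the triple bond of carbon monoxide.

What could you expect from the structures alone? One would expect a single arrangement with H9 bridging C4 and C9. The forecaster reasoned that H9 would move with hydride-like character and that positive charge would develop at C4. The forecaster argued that the two methyl groups and the hydroxyl group on C4 would ease that charge and lower the barrier. The forecaster thought that breaking a carbon-carbon bond and a carbon-hydrogen bond in one motion would still be costly. The forecaster mistakenly judged that the new carbon-oxygen triple bond would be the only gain set against that cost, when in fact the new C4-H9 bond is a gain too.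

And the sequence? The forecaster expected C9-H9 to change before C4-H9, reasoning that H9 would have to loosen from C9 for the new bond to take shape. The forecaster thought the reaction would be about thermoneutral, so it expected a central transition state with H9 about equidistant from the two carbons. The forecaster concluded that the path would run in one stage, since all the changes would pass through the single bridged structure.

You now have four questions to carry along the path: how high, in what sequence, where the saddle point lies, and in how many stages.

Now to the calculation. For everything that comes, energies are given in electronic energy at B3LYP-D3(BJ)/def2-SVP in the gas phase, unless something else is named, and a barrier is counted from the minimum at the reactant end of the path. Likewise, the bond orders are of Wiberg's kind, in the IAO basis and the charges are IAO charges. Keep three contacts in view from here on: C4-H9, C9-H9 and C4-C9.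

Begin with H9 and its two carbon neighbours: at 3% of the stretch of the path in which the bonds change the electronic energy at B3LYP-D3(BJ)/def2-SVP in the gas phase is 18.3 kcal/mol above the minimum at the reactant end of the path, with C4-H9 at 2.47 Å (bond order 0.02), C9-H9 at 1.13 Å (0.89), C4-C9 at 1.87 Å (0.77).

Where is the top of the climb? The transition state lies at 28% of the stretch of the path in which the bonds change. And how high is it? The climb comes out as a barrier in electronic energy above the minimum at the reactant end of the path at B3LYP-D3(BJ)/def2-SVP in the gas phase that comes to 81.0 kcal/mol, and beside it stands a barrier in electronic energy above the minimum at the reactant end of the path at ωB97M-V/def2-TZVP//B3LYP-D3(BJ)/def2-SVP in the gas phase that comes to 86.5 kcal/mol. On the height: the blind forecast of 65.0 kcal/mol for the barrier in electronic energy above the minimum at the reactant end of the path at B3LYP-D3(BJ)/def2-SVP in the gas phase came out 16.0 kcal/mol too low. The blind forecast that the transition state would be central does not hold: judged by how far the bond changes have come, the transition state is early.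

How do the bonds stand against each other at the saddle point? At the transition state, C4-C9 is further along than C4-H9, and C4-C9 is further along than C9-H9 at the transition state.

Do the bonds change together or one after the other? C4-C9 reaches half of its change at 35% of the stretch of the path in which the bonds change, C4-H9 reaches half of its change at 39% of that stretch and C9-H9 reaches half of its change at 39% of that stretch. The blind forecast that C9-H9 would change before C4-H9 along the path stays open: the calculation does not settle it. As for the form of the path, the forecast that the path would run in one stage holds: along the path the bonds change in one stage.

Now look once more at H9 and its two carbons: at 100% of the stretch of the path in which the bonds change the electronic energy at B3LYP-D3(BJ)/def2-SVP in the gas phase is 11.1 kcal/mol above the minimum at the reactant end of the path, with C4-H9 at 1.10 Å (bond order 0.88), C9-H9 at 1.95 Å (0.06), C4-C9 at 2.95 Å (0.04).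

At 100% of that stretch the path is not yet at its end: the energy there lies 4.5 kcal/mol above the minimum at the product end of the path. The calculation gives a 6.6 kcal/mol reaction energy in electronic energy between the minima at the two ends of the path at B3LYP-D3(BJ)/def2-SVP in the gas phase.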